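`C(=O)(NC(=O)N)C[CH2:6][N:4]1[CH2:1][CH2:7][CH:2]([CH2:5][CH2:3]1)[C:8](=O)c1ccc(O)cc1`

Start with what hangs on the ring. At one end a ketone carbon, C8, joins C2 and carries a benzene ring with a hydroxyl group at its para position. At the other end N4 holds a chain through C6: one further methylene, then an amide carbonyl whose nitrogen leads on to a terminal urea. Here is the whole molecule: `C(=O)(NC(=O)N)C[CH2:6][N:4]1[CH2:1][CH2:7][CH:2]([CH2:5][CH2:3]1)[C:8](=O)c1ccc(O)cc1`.

What happens here is a piperidine ring leaving its chair. Trace the ring and you pass C1, C7, C2, C5, C3 and N4 in turn. C2 and N4 face each other across it, and each carries one of the groups you have just met. Between them run two methylene bridges, C1-C7 on one side and C3-C5 on the other. Behind both geometries and energies stands a neural network potential named OrbMol v2.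

The drawing leaves the directions of those groups open, and it leaves open what the ring turns into. Which way do the groups stand, axial or equatorial? In the chair, C8 on C2 is axial and C6 on N4 is equatorial. The path starts from this chair, which need not be the lower one. And what shape waits at the other end of the step? From the chair the ring goes over to a boat-like form. The potential was trained to match ωB97M-V/def2-TZVPD.

Now follow the motion through its three points. What does the nitrogen do on the way? The angle sum at N4 goes from about 340° in the chair to 353° in the transition state and to about 345° in the boat-like form. And how deep does the ring fold? The ring's puckering amplitude moves from 0.57 Å through 0.58 Å at the transition state to 0.72 Å.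

Last come the energies: how tall is this step? Counting starts at the first minimum, with gas-phase electronic energy. The ring has to pass a saddle point 8.9 kcal/mol above the start. A single starting conformer underlies the barrier. And where does the ring land? The second minimum sits 5.0 kcal/mol above the first. That second basin is held by 3.9 kcal/mol for the reverse step. The other chair lies beyond this step and was not calculated.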